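What does the step `Fc1c(S(=O)(=O)/[CH:2]=[CH:9]/c2c(nccc2)Cl)cccc1.[cH:8]1[cH:4]o[cH:5][cH:3]1>>c1nc(c([C@@H:9]2[C@H:2]([C@H:4]3[CH:8]=[CH:3][C@@H:5]2O3)S(=O)(=O)c2ccccc2F)cc1)Cl` do to its bonds, and how high is its barrier?

C9-C5 and C2-C4 have to form, and no bond has to break outright. C2-C9 falls to a single bond. In the furan ring, C5-C3 and C8-C4 drop to single bonds, and C3-C8 becomes a double bond. In the product a six-membered carbon ring stands, bridged by the furan oxygen. The drawing shows a Diels-Alder reaction.

Now the groups on the reacting atoms. On the alkene of the substrate, C2 carries a sulfonyl group, whose sulfur also holds a fluorophenyl ring. C9 carries a pyridine ring with chlorine on the carbon next to the ring nitrogen. The furan has no substituent: C5 and C4 are the two carbons bonded to oxygen, and C3 and C8 are the two between them. C9 pairs with C5, and C2 pairs with C4.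

The drawn structures leave three things open. With such different groups on C2 and C9, do the two new bonds differ at the saddle point? How far have the alkene bond and the bonds of the furan ring changed there? Which partner gives electrons? A neural network potential named OrbMol v2 provided both energies and geometries. The potential was fitted to ωB97M-V with def2-TZVPD. A small network trained on similar steps at the potential's target DFT level corrected both geometries and energies.

Throughout, GFN2-xTB supplied charges and Wiberg bond orders. As for the two new bonds, C9-C5 at the saddle, 2.11 Å, and C2-C4, 2.12 Å, are about the same. For comparison, the calculation gives C9-C5 of length 1.57 Å at the path's product end and C2-C4 measuring 1.56 Å at the product end. The saddle point carries C9-C5 with a bond order of 0.35 in the transition structure and C2-C4 with a bond order of 0.36.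

The alkene bond of the substrate appears there as C2-C9 with a bond order of 1.43. The furan ring shows C5-C3 with a bond order of 1.31, C3-C8 with a bond order of 1.55 and C8-C4 with a bond order of 1.30.

Between the partners, the furan has given up electron density at the transition state, and the substrate has taken up electron density at the transition state.

How high is the step, and what is its balance? Here, energies are gas-phase electronic energy, counted from the separated molecules. For the height, the computed answer is an activation barrier of 14.7 kcal/mol. The balance of the step is an energy of reaction of -14.9 kcal/mol between the isolated, relaxed molecules of both sides. The path was followed from one initial conformer. The sulfonyl group on the alkene lies under the diene (endo), and the other approach is not told here.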